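`COC(=O)[N:9]=[N+:8]=[N-:5].COC(OC)/[CH:4]=[CH:3]/C`

Look at the ring of five atoms in which the bonds change at the saddle point, N9, N8, N5, C3 and C4, and find those atoms in the step in front of you: `COC(=O)[N:9]=[N+:8]=[N-:5].COC(OC)/[CH:4]=[CH:3]/C>>COC(=O)[N:9]1[N:8]=[N:5][C@H:3](C)[C@H:4]1C(OC)OC`. On the left, N9 carries the ester group and starts a chain of three nitrogen atoms that ends in N5. C4 and C3 are joined by a double bond; C4 carries the carbon with its two methoxy groups, and C3 carries a methyl group. What has to change? N9-C4 forms and N5-C3 forms. C4-C3 drops to a single bond, and N9-N8 drops to a single bond. The step drawn here, read from left to right, is a 1,3-dipolar cycloaddition of an azide to an alkene.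

Where do the structures of this path come from? You have the saddle point and the minima on both sides as optimised at B3LYP-D3(BJ)/def2-SVP, and each other level you meet here is a single point on those geometries. So three questions are open. How high is the barrier? What is the reaction energy? How far do these numbers differ from level to level? Unless the sentence names something else, read every energy as electronic energy at B3LYP-D3(BJ)/def2-SVP in the gas phase and every barrier as measured from the separated molecules.

The calculation starts you off with a barrier that comes to 12.4 kcal/mol above the separated molecules, in electronic energy at B3LYP-D3(BJ)/def2-SVP in the gas phase. For the two sides you have a reaction energy of -33.3 kcal/mol between the separate, relaxed molecules of the two sides, in electronic energy at B3LYP-D3(BJ)/def2-SVP in the gas phase.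

Now keep the functional and change only the basis set. What do you get? You read a barrier that comes to 17.2 kcal/mol above the separated molecules, in electronic energy at B3LYP-D3(BJ)/def2-TZVP//B3LYP-D3(BJ)/def2-SVP in the gas phase. Beside it stands a reaction energy of -25.4 kcal/mol between the separate, relaxed molecules of the two sides, in electronic energy at B3LYP-D3(BJ)/def2-TZVP//B3LYP-D3(BJ)/def2-SVP in the gas phase. With B3LYP-D3(BJ)/def2-SVP as the reference, B3LYP-D3(BJ)/def2-TZVP//B3LYP-D3(BJ)/def2-SVP gives a barrier, counted from the separated molecules, that is 4.8 kcal/mol higher, in electronic energy in the gas phase.

Next comes another functional, and you take it with two basis sets. The pair of numbers for the first one begins with a barrier that comes to 19.0 kcal/mol above the separated molecules, in electronic energy at M06-2X/6-311+G(d,p)//B3LYP-D3(BJ)/def2-SVP in the gas phase. With it goes a reaction energy of -35.5 kcal/mol between the separate, relaxed molecules of the two sides, in electronic energy at M06-2X/6-311+G(d,p)//B3LYP-D3(BJ)/def2-SVP in the gas phase. With B3LYP-D3(BJ)/def2-SVP as the reference, M06-2X/6-311+G(d,p)//B3LYP-D3(BJ)/def2-SVP gives a barrier, counted from the separated molecules, that is 6.6 kcal/mol higher, in electronic energy in the gas phase.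

And the second basis set? There you find a barrier that comes to 22.8 kcal/mol above the separated molecules, in electronic energy at M06-2X/def2-TZVP//B3LYP-D3(BJ)/def2-SVP in the gas phase. The two sides then stand apart by a reaction energy of -31.1 kcal/mol between the separate, relaxed molecules of the two sides, in electronic energy at M06-2X/def2-TZVP//B3LYP-D3(BJ)/def2-SVP in the gas phase. With B3LYP-D3(BJ)/def2-SVP as the reference, M06-2X/def2-TZVP//B3LYP-D3(BJ)/def2-SVP gives a barrier, counted from the separated molecules, that is 10.4 kcal/mol higher, in electronic energy in the gas phase.

Two further functionals remain, each with a basis set of its own. What does the first of them give? You have a barrier that comes to 17.4 kcal/mol above the separated molecules, in electronic energy at ωB97X-D/def2-SVP//B3LYP-D3(BJ)/def2-SVP in the gas phase, and for the two sides a reaction energy of -39.7 kcal/mol between the separate, relaxed molecules of the two sides, in electronic energy at ωB97X-D/def2-SVP//B3LYP-D3(BJ)/def2-SVP in the gas phase. With B3LYP-D3(BJ)/def2-SVP as the reference, ωB97X-D/def2-SVP//B3LYP-D3(BJ)/def2-SVP gives a barrier, counted from the separated molecules, that is 5.0 kcal/mol higher, in electronic energy in the gas phase.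

And the last one? Here you read a barrier that comes to 20.0 kcal/mol above the separated molecules, in electronic energy at ωB97M-V/def2-TZVP//B3LYP-D3(BJ)/def2-SVP in the gas phase, and for the two sides a reaction energy of -34.7 kcal/mol between the separate, relaxed molecules of the two sides, in electronic energy at ωB97M-V/def2-TZVP//B3LYP-D3(BJ)/def2-SVP in the gas phase. With B3LYP-D3(BJ)/def2-SVP as the reference, ωB97M-V/def2-TZVP//B3LYP-D3(BJ)/def2-SVP gives a barrier, counted from the separated molecules, that is 7.6 kcal/mol higher, in electronic energy in the gas phase.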